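`CCC[C:3]#[N+:8][S-:1].C[Se][CH:2]=[CH2:9]>>CCC[C:3]1=[N:8][S:1][C@H:2]([Se]C)[CH2:9]1`

`Fc1ccccc1[C:3]#[N+:8][S-:1].C[Se][CH:2]=[CH2:9]>>C[Se][C@@H:2]1[S:1][N:8]=[C:3](c2ccccc2F)[CH2:9]1`

The two reactions drawn here belong to one class: read from left to right, each is a 1,3-dipolar cycloaddition of a nitrile sulfide to an alkene.

Both reactions share the alkene partner, the labelled reacting atoms and the way the ring closes. The alkene carries a methylselanyl group on C2, and its other end, C9, is a terminal methylene. The other partner in each case is a nitrile sulfide, a chain of three atoms, C3, N8 and S1, drawn with a triple bond between C3 and N8, a formal positive charge on N8 and a formal negative charge on S1. In each reaction two bonds form: C3-C9 and S1-C2. Neither drawing shows a bond breaking outright; C3-N8 becomes a double bond and C9-C2 drops to a single bond. The group that differs sits directly on C3, an atom at which a new bond forms. In the propyl member it is an unbranched three-carbon chain; in the 2-fluorophenyl member it is a benzene ring bonded to C3 through one ring carbon, with fluorine on the neighbouring ring carbon. Each product is a five-membered ring of S1, N8, C3, C9 and C2, with the varied group on C3 and the methylselanyl group and one hydrogen on C2, a stereocentre as drawn.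

The two barriers have one kind of zero: the separated molecules; every barrier below is computed at B3LYP-D3(BJ)/def2-SVP in the gas phase; which barrier is the lower is said only for gaps over 1.0 kcal/mol; one set of geometries, from B3LYP-D3(BJ)/def2-SVP, serves both kinds of energy, and the harmonic frequencies come from there too; to get the zero-point-corrected energy, the harmonic vibrations' zero-point energy is added to the electronic energy.

For the propyl member the barrier in electronic energy is 2.4 kcal/mol, for the 2-fluorophenyl member it is 3.9 kcal/mol; the gap is 1.5 kcal/mol, and the lower barrier is the propyl member's.

The propyl member's barrier stands at 3.4 kcal/mol and the 2-fluorophenyl member's at 4.6 kcal/mol in the zero-point-corrected energy; the propyl member's is the lower by 1.2 kcal/mol.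

Going from electronic energy to the zero-point-corrected energy, the barrier of the propyl member moves by +1.0 kcal/mol, that of the 2-fluorophenyl member by +0.7 kcal/mol; the 2-fluorophenyl member's barrier less the propyl member's makes a gap of +1.5 kcal/mol before the change and of +1.2 kcal/mol after, a move of 0.3 kcal/mol.

Among 522 counted pairs that 364 reactions of the class form, barriers move by 1.1 kcal/mol in the median, gaps by 0.1 kcal/mol, each taken without its sign; in eight of ten pairs the gap moves by 0.3 kcal/mol at most; among the 284 pairs with a called gap in electronic energy the order is the same in the zero-point-corrected energy for 270, the other way round for none and too close to call for 14; the count holds this pair too.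

When a further pair of the class is taken up, the gap in the zero-point-corrected energy is usually found within 0.3 kcal/mol of the gap in electronic energy; a barrier by itself moves by 1.1 kcal/mol in the median, at least twice as far as a gap (0.1 kcal/mol); these numbers are on the change of the kind of energy alone, not on how true the harmonic treatment is.

This pair's own move of the gap, 0.3 kcal/mol, lies within the 0.3 kcal/mol of eight in ten; the propyl member has the lower barrier in electronic energy and in the zero-point-corrected energy alike: the order holds.

How often such an estimate holds was counted on some computed cases of the class; for further cases it may hold less often.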